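How high is the barrier for this step? We put the drawing on the board first.

`[Pd+:5]<-1<-2([c:2]3cc4c(cc3)C(=O)N(c3cnccc3)CC4(C)C)(<-[CH2:6]=[CH2:4]2)<-[P:1](CCC[P:3]1(C)C)(C)C>>[Pd+:5]<-1<-2<-3(<-[P:3](CCC[P:1]3(C)C)(C)C)[CH2:4][CH2:6][c:2]13cc1c(C(=O)N(CC1(C)C)c1cnccc1)c[cH]23`

We begin with what sits on the metal. At the start Pd5 bears bis(dimethylphosphino)propane. Pd5 also holds the aryl carbon C2 and, side-on, the alkene C4-C6. The ring that carries C2 is fused to a six-membered lactam, whose nitrogen bears a pyridyl group and whose ring includes a carbon with two methyl groups. In kind, the step is an insertion of an alkene into a bond between cationic palladium and an aryl carbon. As drawn, C2-C6 forms, Pd5-C6 breaks and Pd5-C2 loosens. Behind coordinates and energies stands the neural network potential OrbMol v2. The complex is a cation with one charge, computed without a counterion. Only this step of the cycle was calculated. The alkene starts in the plane of the other ligands, so no turn from an upright form is in the barrier. On Pd5, C2 lies opposite P3 at the start and C4 opposite P1 at the end; forms with the ligands rearranged were left out. At the end the ring that moved is held side-on by Pd5, through C2 and a neighbouring carbon, drawn as two arrows.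

The forecaster had the structures, the type of step, the method and a remark on the start, and no number. The forecaster read a cationic, square-planar centre held by a six-membered diphosphine chelate, with methyl groups on phosphorus that donated strongly without bulk and a moderately wide bite that gently pushed the aryl and the alkene together. It saw a well-held cation in which a fairly electrophilic metal gripped the alkene, already placed for insertion without any large rotation. It pictured a compact four-centred saddle point, with C2 migrating through its ring pi system and the arene tilting early, and it took aryl migration to be easier than alkyl migration. It judged that the lactam carbonyl made the aryl slightly electron-poor and slowed migration only a little, that the pyridyl and gem-dimethyl groups were too remote to matter, and that the strong donor P3 opposite C2 weakened Pd5-C2 and helped. For the whole step it weighed a carbon-carbon pi bond traded for a sigma bond, and it let side-on contact from the ipso and ortho arene carbons fill the vacant site and recover much of what the alkene had given, which made the step clearly downhill. At the saddle point it expected the new bond between C2 and C6 to remain well short of formed and Pd5-C2 to be stretched only a little, as the metal kept contact with the migrating carbon.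

We now go through the bonds on the board. At the saddle point C2-C6 measures 2.04 Å; it is 2.65 Å at the start and 1.52 Å at the end. On C2-C6 at the saddle point the forecaster named 2.03 Å, which is 0.01 Å too short. Pd5-C2 is 2.06 Å at the start and 2.15 Å at the transition state. The guess of 2.10 Å for Pd5-C2 at the transition state ended up 0.05 Å too short. Pd5-C6 passes from 2.35 Å through 2.31 Å at the saddle to 2.76 Å. Pd5-C4 passes from 2.12 Å at the saddle point to 2.07 Å at the end. At the start Pd5-P3 is 2.38 Å, at the transition state 2.29 Å, at the end 2.23 Å. At the saddle point Pd5-P1 reads 2.32 Å; it is 2.28 Å at the start and 2.38 Å at the end. OrbMol v2 approximates ωB97M-V/def2-TZVPD, and a small network taught at this level on similar steps corrected its electronic energies. At the start C4-C6 is 1.36 Å, at the saddle point 1.42 Å, at the end 1.52 Å. Barriers are counted from the first minimum, in gas-phase electronic energy. Back at our first question, the step takes a climb of 7.6 kcal/mol to the saddle point. One starting conformer lies behind the barrier. On the barrier the forecaster gave 14.0 kcal/mol, which is 6.4 kcal/mol too high. Counted from the start, the final form is 20.1 kcal/mol lower. On the end minus the start the forecaster offered -15.0 kcal/mol, which is 5.1 kcal/mol too high.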